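The forecaster could see the structures, the bonds that change, the level and the medium; it could see no number of the calculation. Let us put the step on the board as it stood there: `C/[C:9]([CH3:7])=[CH:2]/[CH:3]=[N:4]/CC#N>>C[C:9](=[CH2:7])/[CH:2]=[CH:3]\[NH:4]CC#N`. The step drawn here, read from left to right, is a [1,5] sigmatropic shift of hydrogen from a methyl group, cis to the imine carbon and facing the lone pair of nitrogen, to the nitrogen of a 1-azadiene, giving a dienamine.

We read the drawing atom by atom. C9 carries two methyl groups and a double bond to C2. C2 is joined to C3, and C3 is double-bonded to N4, which bears the cyanomethyl group. One of the two methyl groups contains C7, and H7 is bonded to that carbon. H7-C7 breaks and H7-N4 forms. C7-C9 rises to a double bond and C9-C2 drops to a single bond. C2-C3 rises to a double bond and C3-N4 drops to a single bond.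

What can somebody with only this drawing say about the height of the climb? The forecaster reasoned that an imine nitrogen is a better hydrogen acceptor than a carbon terminus. It reasoned that the lone-pair orbital of nitrogen is the more compact one, and it expected the barrier to lie a little below the all-carbon case. The forecaster thought the cyanomethyl group would make N4 a slightly poorer acceptor and would stay out of the bonding. It guessed a figure for the barrier from these considerations.

The forecaster argued that the step trades an imine and a more substituted alkene for an enamine and a less substituted alkene, and it expected a balance near thermoneutral or mildly uphill. The forecaster inferred that such a balance would give a transition state roughly symmetric in bond order. The forecaster expected H7-C7 and H7-N4 both to be stretched at that point, with H7-N4 the shorter by nature. It guessed a length for each of them. It judged the two extensions comparable against their equilibrium lengths, and it concluded that the transition state should be central.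

Now we turn to the calculation, and we begin with the height of the climb. Unless something else is named, barriers are counted from the minimum at the reactant end of the path and given in electronic energy, in the gas phase, at ωB97M-V/def2-TZVP//B3LYP-D3(BJ)/def2-SVP. Here the computed profile has a 30.3 kcal/mol barrier above the minimum at the reactant end of the path, in electronic energy at ωB97M-V/def2-TZVP//B3LYP-D3(BJ)/def2-SVP in the gas phase. The blind forecast of 32.0 kcal/mol for the barrier in electronic energy above the minimum at the reactant end of the path at ωB97M-V/def2-TZVP//B3LYP-D3(BJ)/def2-SVP in the gas phase was 1.7 kcal/mol too high, which counts as a hit. For the balance of the step we write down a 4.4 kcal/mol reaction energy between the minima at the two ends of the path, in electronic energy at ωB97M-V/def2-TZVP//B3LYP-D3(BJ)/def2-SVP in the gas phase. The path has a single stage.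

Next comes the ruler, starting at the carbon that gives up H7. The methyl group begins with an H7-C7 distance of 1.09 Å at the reactant end of the path. The saddle point shows an H7-C7 distance of 1.41 Å at the transition state. The forecast of 1.40 Å for H7-C7 was 0.01 Å too short, which counts as a hit. On the nitrogen side we read off an H7-N4 distance of 1.31 Å. The forecast of 1.30 Å for H7-N4 was 0.01 Å too short, which counts as a hit. The path closes with an H7-N4 distance of 1.02 Å at the product end of the path.

Now we add the electrons to the board. By bond order is meant the Wiberg bond order in the IAO basis, by charge the IAO charge, at B3LYP-D3(BJ)/def2-SVP. For the hydrogen in motion the saddle point has a bond order of 0.43 for H7-C7 at the transition state and a bond order of 0.45 for H7-N4. At the carbon end of the chain we find a bond order of 1.34 for C7-C9 and a bond order of 1.42 for C9-C2. Toward nitrogen stand a bond order of 1.38 for C2-C3 and a bond order of 1.48 for C3-N4. The charges go beside their starting values. The moving hydrogen carries 0.16 e on H7 at the reactant end of the path and 0.21 e on H7 at the transition state. The methyl carbon shows -0.40 e on C7 at the reactant end of the path and -0.46 e on C7 at the transition state. The nitrogen has -0.28 e on N4 at the reactant end of the path and -0.29 e on N4 at the transition state.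

How far has the shift come, then? H7-N4 has made 50% of its change in bond order, and H7-C7 has made 54% of its change in bond order. The two forming and breaking bonds have made 52% of their change in bond order on average. The blind forecast that the transition state would be central holds: the saddle point is central.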